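Bonds to make and break, read off `C[CH2:4][OH:7].c1coc(C[CH:5]=[O:6])n1>>C[CH:4]=[O:7].c1coc(C[CH2:5][OH:6])n1`: H4-C5 and H7-O6 form, H4-C4 and O7-H7 break. H4 travels from carbon to carbon, C4 to C5, and H7 travels from oxygen to oxygen, O7 to O6. In the drawing C4-O7 rises to a double bond and C5-O6 drops to a single bond; `CCO` ends as `CC=O`, and `O=CCc1ncco1` ends as `OCCc1ncco1`. The five-membered ring of `O=CCc1ncco1` carries the carbonyl side chain through one methylene carbon, and none of its drawn bonds changes. The step drawn here, read from left to right, is an uncatalysed transfer of two hydrogens from an alcohol to a carbonyl group.

How high is the climb to the saddle point of this step? From which zero is it counted, and how far does the number move with the level of theory and with the medium?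

Convention for these notes: unless something else is named, an energy here is an electronic energy at ωB97M-V/def2-TZVP on geometries from B3LYP-D3(BJ)/def2-SVP in the gas phase and a barrier is counted from the separated molecules. For this step the calculation gives a 25.4 kcal/mol barrier at ωB97M-V/def2-TZVP//B3LYP-D3(BJ)/def2-SVP in the gas phase, in electronic energy, above the separated molecules.

Two molecules can also meet in a complex, and that minimum is a starting point of its own. From it the same saddle point comes with a 31.9 kcal/mol barrier at ωB97M-V/def2-TZVP//B3LYP-D3(BJ)/def2-SVP in the gas phase, in electronic energy, above the complex of the two partners. How far apart do the two zeros lie at the level of the geometries? Counted from the complex of the two partners the barrier in electronic energy at B3LYP-D3(BJ)/def2-SVP in the gas phase is 9.7 kcal/mol higher than counted from the separated molecules. The depth of the complex is no sharp number here: in a double-zeta basis close partners borrow each other's basis functions, and that lowers both the complex and the transition state by a few kcal/mol against the separated molecules.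

Now keep the structures and change the level. Level after level on the same structures (the saddle point and the minima on both sides, from B3LYP-D3(BJ)/def2-SVP), the barrier in electronic energy above the separated molecules in the gas phase reads 16.4 kcal/mol at B3LYP-D3(BJ)/def2-SVP, 19.7 kcal/mol at B3LYP-D3(BJ)/6-31G(d), 24.1 kcal/mol at ωB97X-D/6-311+G(d,p), 24.1 kcal/mol at ωB97X-D/def2-TZVP and 25.4 kcal/mol at ωB97M-V/def2-TZVP. What are the shifts against the level of the geometries? With B3LYP-D3(BJ)/def2-SVP as the reference, B3LYP-D3(BJ)/6-31G(d)//B3LYP-D3(BJ)/def2-SVP gives a barrier, counted from the separated molecules, that is 3.3 kcal/mol higher, in electronic energy in the gas phase. Next, with B3LYP-D3(BJ)/def2-SVP as the reference, ωB97X-D/6-311+G(d,p)//B3LYP-D3(BJ)/def2-SVP gives a barrier, counted from the separated molecules, that is 7.7 kcal/mol higher, in electronic energy in the gas phase. And with B3LYP-D3(BJ)/def2-SVP as the reference, ωB97X-D/def2-TZVP//B3LYP-D3(BJ)/def2-SVP gives a barrier, counted from the separated molecules, that is 7.7 kcal/mol higher, in electronic energy in the gas phase.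

Last question: what does a continuum solvent do to the count? The barrier, counted from the separated molecules, rises by 4.0 kcal/mol on the way from the gas phase into a conductor-like polarizable continuum model of acetonitrile, at B3LYP-D3(BJ)/def2-SVP, in electronic energy. With the other model of that solvent, the barrier, counted from the separated molecules, rises by 3.0 kcal/mol on the way from the gas phase into the SMD (solvation model based on density) continuum model of acetonitrile, at B3LYP-D3(BJ)/def2-SVP, in electronic energy. Going to the second solvent, the barrier, counted from the separated molecules, rises by 2.2 kcal/mol on the way from the gas phase into a conductor-like polarizable continuum model of toluene, at B3LYP-D3(BJ)/def2-SVP, in electronic energy. And in its other model, the barrier, counted from the separated molecules, rises by 1.1 kcal/mol on the way from the gas phase into the SMD (solvation model based on density) continuum model of toluene, at B3LYP-D3(BJ)/def2-SVP, in electronic energy.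

Where does the step lead? The step shows a -4.5 kcal/mol reaction energy at B3LYP-D3(BJ)/def2-SVP in the gas phase, in electronic energy, between the minima at the two ends of the path. The step has a -3.9 kcal/mol reaction energy at ωB97M-V/def2-TZVP//B3LYP-D3(BJ)/def2-SVP in the gas phase, in electronic energy, between the minima at the two ends of the path.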